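You asked me: how high is the barrier of this step, and which number do I quote?

Start with what the drawing gives you: `CO[B:3](OC)[CH2:6]/[CH:5]=[CH:8]\C.C[CH:4]=[O:9]>>CO[B:3](OC)[O:9][C@@H:4](C)[C@H:8](C)[CH:5]=[CH2:6]`. Boron B3 carries two methoxy groups and the methylene carbon C6. C6 is joined to C5, C5 is double-bonded to C8, and C8 bears a methyl group. On the other partner, C4 carries a methyl group and a hydrogen and is double-bonded to O9. Two bonds form, C8-C4 and B3-O9, and one breaks, C6-B3. C5-C6 rises to a double bond, while C8-C5 and O9-C4 each drop to a single bond. At the transition state the reacting atoms form a ring of six atoms, a chair.

The step drawn here, read from left to right, is an allylboration of an aldehyde.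

The forecaster reasoned that lone pairs on the methoxy oxygens would feed the empty p orbital on boron and weaken its contact with O9, and that this should raise the barrier. It expected the closed cyclic arrangement and the small aldehyde to hold the barrier down. The forecaster judged that trading a boron-carbon bond for a much stronger boron-oxygen bond should make the step strongly exothermic, and it expected the terminal alkene of the product to temper that slightly.

Now let us put numbers on one and the same saddle point, one kind of energy at a time. Unless something else is named, an energy here is an electronic energy at ωB97M-V/def2-TZVP on geometries from B3LYP-D3(BJ)/def2-SVP in the gas phase, and a barrier is counted from the separated molecules. For the bare electronic energy, the calculation gives a barrier of 6.9 kcal/mol in electronic energy above the separated molecules at ωB97M-V/def2-TZVP//B3LYP-D3(BJ)/def2-SVP in the gas phase. On the height of that climb, the blind forecast of 15.0 kcal/mol for the barrier in electronic energy above the separated molecules at ωB97M-V/def2-TZVP//B3LYP-D3(BJ)/def2-SVP in the gas phase came out 8.1 kcal/mol too high.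

Next comes zero-point energy, with a barrier of 9.0 kcal/mol in electronic energy with zero-point energy above the separated molecules at ωB97M-V/def2-TZVP//B3LYP-D3(BJ)/def2-SVP in the gas phase. Enthalpy is the following kind, and here the saddle point has a barrier of 7.6 kcal/mol in enthalpy above the separated molecules at ωB97M-V/def2-TZVP//B3LYP-D3(BJ)/def2-SVP in the gas phase.

The free energy of activation is the free-energy gap between the saddle point and the starting molecules, the quantity that governs the rate of a step. Treating every mode as harmonic, the computed value is a barrier of 23.9 kcal/mol in free energy (harmonic, 1 atm) above the separated molecules at ωB97M-V/def2-TZVP//B3LYP-D3(BJ)/def2-SVP in the gas phase. Handling the low modes separately yields a barrier of 23.4 kcal/mol in free energy (low modes after Grimme, 1 atm) above the separated molecules at ωB97M-V/def2-TZVP//B3LYP-D3(BJ)/def2-SVP in the gas phase. Now change the standard state as well, and you arrive at a barrier of 21.5 kcal/mol in free energy (low modes after Grimme, 1 M) above the separated molecules at ωB97M-V/def2-TZVP//B3LYP-D3(BJ)/def2-SVP in the gas phase. Its harmonic counterpart is a barrier of 22.0 kcal/mol in free energy (harmonic, 1 M) above the separated molecules at ωB97M-V/def2-TZVP//B3LYP-D3(BJ)/def2-SVP in the gas phase.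

Finally, look at where the step leads. The path ends at a reaction energy of -32.7 kcal/mol in electronic energy between the minima at the two ends of the path at ωB97M-V/def2-TZVP//B3LYP-D3(BJ)/def2-SVP in the gas phase. It also shows a reaction energy of -32.0 kcal/mol in electronic energy between the minima at the two ends of the path at B3LYP-D3(BJ)/def2-SVP in the gas phase. The separate molecules give a reaction energy of -43.2 kcal/mol in electronic energy between the separate, relaxed molecules of the two sides at ωB97M-V/def2-TZVP//B3LYP-D3(BJ)/def2-SVP in the gas phase. The blind forecast of -29.0 kcal/mol for the reaction energy in electronic energy between the separate, relaxed molecules of the two sides at ωB97M-V/def2-TZVP//B3LYP-D3(BJ)/def2-SVP in the gas phase came out 14.2 kcal/mol too high.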